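Notes to self on what "the barrier" means for one cycloaddition. Start from the drawings. The first partner is `O=[C:4]=[CH:5]Cl`: C5 carries the chlorine and one hydrogen, C4 sits between C5 and the oxygen. The second partner is `CCO[CH:2]=[CH2:3]`: C2 bears the ethoxy group, C3 is a plain methylene end. In the product `CCO[C@@H:2]1[C@@H:5](Cl)[C:4](=O)[CH2:3]1` the bonds C5-C2 and C4-C3 are new bonds, and a four-membered ring with a carbonyl group results.

The forecaster reasoned that the ethoxy group pushes electron density onto C3 and that C3 then attacks C4. It thought that the chlorine makes the first partner more electrophilic, and it thought that both substituents ease the addition. Still, the forecaster expected the approach geometry to cost some distortion, so it guessed a barrier of middling height. For the reaction energy, the forecaster reasoned that two pi bonds are traded for two sigma bonds, that the cumulated double bond is a high-energy unit used up here, and that the small ring takes back part of the gain.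

Convention before any energy: barriers are counted from the separated molecules; unless something else is named they are given in electronic energy, in the gas phase, at ωB97M-V/def2-TZVP//B3LYP-D3(BJ)/def2-SVP. For the saddle point the calculation finds a 10.4 kcal/mol barrier in electronic energy above the separated molecules at ωB97M-V/def2-TZVP//B3LYP-D3(BJ)/def2-SVP in the gas phase. On the height of the climb, the blind forecast of 21.0 kcal/mol for the barrier in electronic energy above the separated molecules at ωB97M-V/def2-TZVP//B3LYP-D3(BJ)/def2-SVP in the gas phase came out 10.6 kcal/mol too high. The blind forecast of -36.0 kcal/mol for the reaction energy in electronic energy between the separate, relaxed molecules of the two sides at ωB97M-V/def2-TZVP//B3LYP-D3(BJ)/def2-SVP in the gas phase came out 3.0 kcal/mol too low.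

Now the same saddle point in other kinds of energy. With the vibrational ground level included, going from electronic energy to electronic energy with zero-point energy at B3LYP-D3(BJ)/def2-SVP in the gas phase raises the barrier, counted from the separated molecules, by 1.4 kcal/mol. The enthalpy of activation is the difference in enthalpy between the transition state and the starting molecules, that is, the electronic energy difference plus zero-point and thermal terms. Computed here, going from electronic energy to enthalpy at B3LYP-D3(BJ)/def2-SVP in the gas phase moves the barrier, counted from the separated molecules, by 0.9 kcal/mol, which counts as about the same. The next kind changes the number visibly: going from electronic energy to free energy (harmonic, 1 atm) at B3LYP-D3(BJ)/def2-SVP in the gas phase raises the barrier, counted from the separated molecules, by 13.4 kcal/mol. Treating the low modes differently gives a 24.5 kcal/mol barrier in free energy (low modes after Grimme, 1 atm) above the separated molecules at ωB97M-V/def2-TZVP//B3LYP-D3(BJ)/def2-SVP in the gas phase. Changing the standard state as well, I end with a 22.6 kcal/mol barrier in free energy (low modes after Grimme, 1 M) above the separated molecules at ωB97M-V/def2-TZVP//B3LYP-D3(BJ)/def2-SVP in the gas phase.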